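How close can someone come to the barrier and the transition state of this step with only the drawing to go on?

Let us walk through one attempt slowly, and begin with what the forecaster could see and what it could not. It saw the structures, the bonds that change, the level of theory, the medium and what was being asked. It saw no number of the calculation. You start from the same place. Here is the step as drawn: `[CH3:7][OH:4].CCOC(C)(C)[CH:1]=[O:6]>>[CH2:7]=[O:4].CCOC(C)(C)[CH2:1][OH:6]`.

The step drawn here, read from left to right, is an uncatalysed transfer of two hydrogens from an alcohol to a carbonyl group.

Partner A is `[CH3:7][OH:4]`, which bears H7, O4, C7 and H4, and partner B is `CCOC(C)(C)[CH:1]=[O:6]`, which bears C1 and O6.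

Read the labels with care. In partner A, C7 carries H7 and is joined to O4, and O4 carries H4. In partner B, C1 has a double bond to O6, and C1 is joined to a carbon that bears two methyl groups and an ethoxy group. Now compare the two sides of the arrow. H7 leaves C7 and lands on C1, and H4 leaves O4 and lands on O6. That makes two bonds that form, H7-C1 and H4-O6, and two that break, H7-C7 and O4-H4. C7-O4 rises to a double bond, and C1-O6 drops to a single bond. The ethoxy group and the two methyl groups stand unchanged on the right of the arrow.

With that much in hand, the forecaster began to reason. The forecaster reasoned that no metal or acid would polarize the carbonyl, so H7 would have to move between two essentially neutral carbons. The forecaster judged that the ethoxy group and the two methyl groups would modulate this only mildly, and that their effects would roughly cancel. It guessed one figure for the barrier above the complex of the two partners. The forecaster reasoned that the step would be somewhat uphill. It concluded that the transition state should be central. It expected H4 to sit roughly midway between the two oxygens, and it guessed a length for O4-H4 and one for H7-C1 to go with that picture. Keep those guesses in mind while we turn to the numbers.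

Unless something else is named, an energy here is an electronic energy at ωB97M-V/def2-TZVP on geometries from B3LYP-D3(BJ)/def2-SVP in the gas phase, and a barrier is counted from the complex of the two partners. The saddle point on this path has a single imaginary frequency of 1472i cm-1, and the path has a single stage. Before the energies, take one look at the frontier orbitals of the two partners. The gap from the HOMO of partner B to the LUMO of partner A at B3LYP-D3(BJ)/def2-SVP, 8.4 eV, is larger than the gap from the HOMO of partner A to the LUMO of partner B at B3LYP-D3(BJ)/def2-SVP, 6.4 eV.

Next comes the height of the climb, and it helps to see several levels side by side on the same geometries. The barrier in electronic energy above the complex of the two partners in the gas phase, always with the saddle point and the minima on both sides as optimised at B3LYP-D3(BJ)/def2-SVP, comes to 28.6 kcal/mol at B3LYP-D3(BJ)/def2-SVP, 32.6 kcal/mol at M06-2X/6-311+G(d,p), 31.6 kcal/mol at M06-2X/def2-TZVP, 32.9 kcal/mol at ωB97X-D/6-311+G(d,p) and 33.3 kcal/mol at ωB97M-V/def2-TZVP. The blind forecast of 40.0 kcal/mol for the barrier in electronic energy above the complex of the two partners at ωB97M-V/def2-TZVP//B3LYP-D3(BJ)/def2-SVP in the gas phase was 6.7 kcal/mol too high. For the two ends of the path, the calculation has a reaction energy in electronic energy between the minima at the two ends of the path at ωB97M-V/def2-TZVP//B3LYP-D3(BJ)/def2-SVP in the gas phase that comes to 3.9 kcal/mol.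

Now the geometry, one bond at a time. The new carbon-hydrogen bond on partner B settles at an H7-C1 distance of 1.11 Å at the product end of the path, and the saddle point has an H7-C1 distance of 1.33 Å at the transition state. The forecast of 1.33 Å for H7-C1 was exactly right, which counts as a hit. On the oxygen side of the exchange, the optimised structures have an O4-H4 distance of 0.97 Å at the reactant end of the path and then an O4-H4 distance of 1.20 Å at the transition state. The forecast of 1.20 Å for O4-H4 was exactly right, which counts as a hit. For the remaining two bonds, the saddle point has an H4-O6 distance of 1.19 Å and an H7-C7 distance of 1.35 Å.

Distances are one way of looking at the saddle point. To ask how far each bond has come, you need bond orders. Bond orders are Wiberg bond orders in the IAO basis and charges are IAO charges, at B3LYP-D3(BJ)/def2-SVP. Charge moves between the partners as well: partner A has given up 0.22 e of charge at the transition state, and partner B has taken up 0.22 e of charge at the transition state. Look first at the two bonds that form and the two that break. The bond order of H7-C1 at the transition state, 0.47, and that of H4-O6, 0.44, are about the same, and the bond order of H7-C7 at the transition state, 0.46, and that of O4-H4, 0.43, are about the same. The two carbon-oxygen bonds of the step show a bond order of 1.34 for C7-O4 at the transition state and a bond order of 1.31 for C1-O6. Put the four changing hydrogen positions on one scale of progress: the four forming and breaking bonds have made 51% of their change in bond order on average. The blind forecast that the transition state would be central holds: this is a central transition state.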